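`C=C/[CH:2]=[C:6](O[Si](C)(C)C)\[CH:9]=[CH:7]/[CH3:4]`

How high is the barrier of the step drawn below, and what does that number mean? H4 sits on the methyl carbon C4, at one end of a chain of five carbons running C4, C7, C9, C6, C2. C6 carries the siloxy group, and C2 at the far end carries a vinyl group. The step to explain is `C=C/[CH:2]=[C:6](O[Si](C)(C)C)\[CH:9]=[CH:7]/[CH3:4]>>C=C[CH2:2]/[C:6](O[Si](C)(C)C)=[CH:9]\[CH:7]=[CH2:4]`.

As drawn, from left to right, this step is a [1,5]-sigmatropic hydrogen shift.

The H4-C2 bond forms and the H4-C4 bond breaks. C4-C7 rises to a double bond and C7-C9 drops to a single bond. C9-C6 rises to a double bond and C6-C2 drops to a single bond.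

The forecaster reasoned that the siloxy group on C6 would help delocalize the transition state. It expected that oxygen to trim the barrier somewhat. The forecaster judged that the product would lose one conjugative interaction and leave its vinyl group isolated. It expected an internal alkene to be traded for a terminal one. On both counts the step should end above the reactant.

To begin with the count itself, barriers are counted from the reactant at its lowest located minimum; unless something else is named they are given in electronic energy, in the gas phase, at ωB97M-V/def2-TZVP//B3LYP-D3(BJ)/def2-SVP. On that count the saddle point stands at a barrier in electronic energy above the reactant at its lowest located minimum at ωB97M-V/def2-TZVP//B3LYP-D3(BJ)/def2-SVP in the gas phase that comes to 40.4 kcal/mol. The blind forecast of 32.0 kcal/mol for the barrier in electronic energy above the reactant at its lowest located minimum at ωB97M-V/def2-TZVP//B3LYP-D3(BJ)/def2-SVP in the gas phase lies 8.4 kcal/mol under the calculated value.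

The path has a starting point of its own. From there the calculation gives a barrier in electronic energy above the minimum at the reactant end of the path at ωB97M-V/def2-TZVP//B3LYP-D3(BJ)/def2-SVP in the gas phase that comes to 35.9 kcal/mol.

Then comes the level of theory. Keeping the structures of the saddle point and of the minima on both sides as B3LYP-D3(BJ)/def2-SVP gave them, the barrier in electronic energy above the reactant at its lowest located minimum in the gas phase is 38.6 kcal/mol at B3LYP-D3(BJ)/def2-SVP, 40.5 kcal/mol at M06-2X/6-311+G(d,p), 37.1 kcal/mol at PBE0-D3(BJ)/def2-TZVP and 40.4 kcal/mol at ωB97M-V/def2-TZVP. Two of these levels can be set against the level of the geometries. In electronic energy in the gas phase, the change from B3LYP-D3(BJ)/def2-SVP to M06-2X/6-311+G(d,p)//B3LYP-D3(BJ)/def2-SVP raises the barrier, counted from the reactant at its lowest located minimum, by 2.0 kcal/mol. In the same comparison, in electronic energy in the gas phase, the change from B3LYP-D3(BJ)/def2-SVP to PBE0-D3(BJ)/def2-TZVP//B3LYP-D3(BJ)/def2-SVP lowers the barrier, counted from the reactant at its lowest located minimum, by 1.4 kcal/mol.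

Where does the step lead? The path ends with a 1.0 kcal/mol reaction energy in electronic energy between the minima at the two ends of the path at ωB97M-V/def2-TZVP//B3LYP-D3(BJ)/def2-SVP in the gas phase. The same path has a 2.2 kcal/mol reaction energy in electronic energy between the minima at the two ends of the path at B3LYP-D3(BJ)/def2-SVP in the gas phase. The two sides show a 2.6 kcal/mol reaction energy in electronic energy between the separate, relaxed molecules of the two sides at ωB97M-V/def2-TZVP//B3LYP-D3(BJ)/def2-SVP in the gas phase. On the energy of the step, the blind forecast of 6.0 kcal/mol for the reaction energy in electronic energy between the separate, relaxed molecules of the two sides at ωB97M-V/def2-TZVP//B3LYP-D3(BJ)/def2-SVP in the gas phase lies 3.4 kcal/mol over the calculated value.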